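`C=C/[CH:2]=[N+:6](/C)[O-:1].C[C:5](C)=[N:3]C(F)(F)F`

The question is what exchanging the vinyl group on C2 for a cyano group does to the barrier and to the transition state of this ring-forming step.

As drawn, the vinyl member is `C=C/[CH:2]=[N+:6](/C)[O-:1].C[C:5](C)=[N:3]C(F)(F)F>>C=C[C@H:2]1[N:6](C)[O:1][C:5](C)(C)[N:3]1C(F)(F)F` and the cyano member is `C/[N+:6]([O-:1])=[CH:2]/C#N.C[C:5](C)=[N:3]C(F)(F)F>>C[N:6]1[O:1][C:5](C)(C)[N:3](C(F)(F)F)[C@H:2]1C#N`. In both, the dipole carries a methyl group on N6, a hydrogen and the varied group on C2, and O1 bears the formal negative charge. The imine partner has two methyl groups on C5 and a trifluoromethyl group on N3, and it is the same molecule in both members. C2-N3 and O1-C5 are the two new bonds, and they close a ring of five atoms: C2, N3, C5, O1 and N6. The double bonds C2-N6 and N3-C5 drop to single bonds. The varied group stands directly on C2, an atom that gains a bond.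

Three questions are open. How high is the barrier in each member? How far has each new bond come at the transition state? What charge sits on C2 and on N3 there?

As a convention, unless something else is named, barriers are counted from the separated molecules and given in electronic energy, in the gas phase, at ωB97M-V/def2-TZVP//B3LYP-D3(BJ)/def2-SVP. With the group exchanged, the calculation finds that from the vinyl member to the cyano member the barrier in electronic energy above the separated molecules at ωB97M-V/def2-TZVP//B3LYP-D3(BJ)/def2-SVP in the gas phase goes up by 1.9 kcal/mol, from 8.9 kcal/mol to 10.8 kcal/mol.

For the transition states, the charges are IAO charges and the bond orders are of Wiberg's kind, in the IAO basis, at B3LYP-D3(BJ)/def2-SVP. The bond at the changed atom is C2-N3, and the question is how far it has come in each member. The two members are about the same in the share of its change in bond order that C2-N3 has made, the charge on O1 and the charge on C5, all at the transition state. Turning to O1-C5, how far has that bond come? For this bond, the share of its change in bond order that O1-C5 has made at the transition state of the cyano member, 54%, is smaller than that at the transition state of the vinyl member, 61%. Within the vinyl member, at the transition state of the vinyl member, O1-C5 is further along than C2-N3. Along the path, the transition state is central in both members.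

Where does each step end? At the end of the path, the reaction energy in electronic energy between the separate, relaxed molecules of the two sides at ωB97M-V/def2-TZVP//B3LYP-D3(BJ)/def2-SVP in the gas phase for the vinyl member, -22.0 kcal/mol, is higher than that for the cyano member, -24.3 kcal/mol.

Back at the transition state, the atom that carries the group comes next. At C2, the charge on C2 at the transition state of the vinyl member, 0.05 e, is more positive than that at the transition state of the cyano member, 0.00 e. N3 is the atom that C2 is bonding to. At N3, the charge on N3 at the transition state of the vinyl member, -0.41 e, is more negative than that at the transition state of the cyano member, -0.37 e.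

Does the charge on N3 at the transition state go along with the barrier in this pair?

In this pair the lower barrier in electronic energy above the separated molecules at ωB97M-V/def2-TZVP//B3LYP-D3(BJ)/def2-SVP in the gas phase goes with the more negative charge on N3 at the transition state.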